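`[CH:9]#[N+:8][O-:5].COC(=O)[C:7](C(F)(F)F)=[O:2]>>COC(=O)[C@:7]1(C(F)(F)F)[O:5][N:8]=[CH:9][O:2]1`

`Br[C:9]#[N+:8][O-:5].COC(=O)[C:7](C(F)(F)F)=[O:2]>>COC(=O)[C@:7]1(C(F)(F)F)[O:5][N:8]=[C:9](Br)[O:2]1`

Taken from left to right as drawn, the one reaction is a 1,3-dipolar cycloaddition of a nitrile oxide to a carbonyl group and so is the other.

A single group separates the two members: C9 carries a hydrogen atom in the hydrogen member and a bromine atom in the bromo member. On the left-hand side of each reaction stand two separate molecules. One is the nitrile oxide, a chain of C9, N8 and O5 with a triple bond C9-N8, a positive formal charge on N8 and a negative formal charge on O5. In the other, C7 is double-bonded to O2 and bears a trifluoromethyl group and a methyl ester group. On the right-hand side of each reaction stands one molecule with a five-membered ring of C7, O5, N8, C9 and O2. In both members the right-hand side has two bonds that the left-hand side has not, C9-O2 and O5-C7, and no connection between two atoms is gone. O2-C7 drops to a single bond, C9-N8 is drawn as a double bond, and the two formal charges are gone. The changed group sits on C9 on both sides: on the left-hand side at the carbon end of the nitrile oxide, on the right-hand side on the ring carbon between N8 and O2. C9 is itself one of the atoms whose bonds change.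

The four numbers rest on the structures optimised in the gas phase; a difference of 1.0 kcal/mol or less is too close to call; above that, the lower reaction energy is the more negative or less positive one; either member's reaction energy is a difference between the separate, relaxed molecules of the two sides: right-hand side less left-hand side; only the medium changes; the reaction energies stay electronic and at B3LYP-D3(BJ)/def2-SVP.

The hydrogen member has a reaction energy of -35.4 kcal/mol in the gas phase, the bromo member one of -38.6 kcal/mol, so that the bromo member lies 3.2 kcal/mol lower.

Taken in a conductor-like polarizable continuum model of acetonitrile, the reaction energy is -32.7 kcal/mol in the hydrogen member's case and -35.3 kcal/mol in the bromo member's: the bromo member is lower in reaction energy by 2.6 kcal/mol.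

The bromo member's reaction energy less the hydrogen member's equals the energy of an exchange on paper, in which the bromo member's reaction runs forwards and the hydrogen member's backwards.

The shifts from the gas phase to the conductor-like model of acetonitrile are +2.7 kcal/mol (the hydrogen member) and +3.3 kcal/mol (the bromo member): the difference goes from -3.2 kcal/mol to -2.6 kcal/mol, a change of 0.6 kcal/mol.

For this class the count runs over 42 pairs, which draw on 42 reactions: a reaction energy shifts by 2.7 kcal/mol in the median, a difference by 0.4 kcal/mol (sizes only); eight in ten differences change by 0.7 kcal/mol at most; a lower member can be named in the gas phase in 40 pairs: in the conductor-like model of acetonitrile the same member is lower in 37, the other in none, and the call is too close in 3; this pair is part of that count.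

In the case of one more pair from this class, estimate the difference in the conductor-like model of acetonitrile by the one in the gas phase; eight times out of ten the two lie within 0.7 kcal/mol; the ranking is kept in 37 of 40 ranked pairs; for a single reaction energy the median shift is 2.7 kcal/mol, two times the difference's 0.4 kcal/mol or more; the accuracy of the continuum model is not what these counts test.

Held against that rule, this pair's difference changes by 0.6 kcal/mol, within the rule's 0.7 kcal/mol; the ranking is the same both times: the bromo member lies lower in the gas phase and in the conductor-like model of acetonitrile.

How often such an estimate holds was counted on some computed cases of the class; for further cases it may hold less often.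

With the geometries unchanged, a better level, ωB97M-V/def2-TZVP, gives gas-phase reaction energies of -42.1 kcal/mol for the hydrogen member and -46.8 kcal/mol for the bromo member.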